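`C[C@H]1[C@H]([N+](=O)[O-])[C@@:8]2(C)[N:6]=[N:7][C@@H:9]1[N:1]=[N:2]2`

What sits on the reacting atoms? C8 carries a methyl group and C9 a hydrogen. Two nitrogen-nitrogen double bonds bridge these two carbons, N6=N7 and N1=N2. The saturated bridge holds a nitro-bearing carbon next to C8 and a methyl-bearing carbon next to C9.

What do the structures say about the bonds? The step as drawn is `C[C@H]1[C@H]([N+](=O)[O-])[C@@:8]2(C)[N:6]=[N:7][C@@H:9]1[N:1]=[N:2]2>>C[C@H]1[C@H]([N+](=O)[O-])[C:8](C)=[N:6][N:7]=[CH:9]1.[N:1]#[N:2]`. The step drawn here, read from left to right, is a retro-Diels-Alder loss of dinitrogen from the bicyclic adduct of an azine and an alkene. C8-N2 and N1-C9 break, and N1 and N2 leave as dinitrogen. C8-N6 and C9-N7 rise to double bonds, N1-N2 rises to a triple bond, and N7-N6 drops to a single bond.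

What would one expect of this step? From the structures one would expect an easy step, with a low barrier for a process that breaks bonds. The forecaster reasoned that loss of dinitrogen should carry the reaction strongly downhill, helped by a conjugated azine in the remaining ring. The forecaster expected the methyl group on C8 to ease the barrier a little. The nitro group should have only a slight, remote effect against it.

How high is the climb to the saddle point? What follows is electronic energy at ωB97M-V/def2-TZVP on geometries from B3LYP-D3(BJ)/def2-SVP in the gas phase wherever nothing else is named, with each barrier counted from the reactant at its lowest located minimum. The calculation finds a barrier in electronic energy above the reactant at its lowest located minimum at ωB97M-V/def2-TZVP//B3LYP-D3(BJ)/def2-SVP in the gas phase that comes to 11.9 kcal/mol. The blind forecast of 17.0 kcal/mol for the barrier in electronic energy above the reactant at its lowest located minimum at ωB97M-V/def2-TZVP//B3LYP-D3(BJ)/def2-SVP in the gas phase was 5.1 kcal/mol too high.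

What happens to that number as the kind of energy changes? Zero-point energy comes in, and the step has a barrier in electronic energy with zero-point energy above the reactant at its lowest located minimum at ωB97M-V/def2-TZVP//B3LYP-D3(BJ)/def2-SVP in the gas phase that comes to 10.1 kcal/mol. With enthalpy the step has a barrier in enthalpy above the reactant at its lowest located minimum at ωB97M-V/def2-TZVP//B3LYP-D3(BJ)/def2-SVP in the gas phase that comes to 10.4 kcal/mol. Free energy with harmonic modes brings a barrier in free energy (harmonic, 1 atm) above the reactant at its lowest located minimum at ωB97M-V/def2-TZVP//B3LYP-D3(BJ)/def2-SVP in the gas phase that comes to 9.9 kcal/mol. Low modes after Grimme bring a barrier in free energy (low modes after Grimme, 1 atm) above the reactant at its lowest located minimum at ωB97M-V/def2-TZVP//B3LYP-D3(BJ)/def2-SVP in the gas phase that comes to 9.9 kcal/mol. The standard state of a free energy for dissolved species is a fixed reference concentration, just as for a gas it is a fixed reference pressure. The other standard state gives a barrier in free energy (harmonic, 1 M) above the reactant at its lowest located minimum at ωB97M-V/def2-TZVP//B3LYP-D3(BJ)/def2-SVP in the gas phase that comes to 9.9 kcal/mol. With low modes after Grimme it gives a barrier in free energy (low modes after Grimme, 1 M) above the reactant at its lowest located minimum at ωB97M-V/def2-TZVP//B3LYP-D3(BJ)/def2-SVP in the gas phase that comes to 9.9 kcal/mol.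

The same passage can be made at the level that produced the geometries. There, going from electronic energy to electronic energy with zero-point energy at B3LYP-D3(BJ)/def2-SVP in the gas phase lowers the barrier, counted from the reactant at its lowest located minimum, by 1.8 kcal/mol. Next, going from electronic energy to free energy (harmonic, 1 atm) at B3LYP-D3(BJ)/def2-SVP in the gas phase lowers the barrier, counted from the reactant at its lowest located minimum, by 2.0 kcal/mol.

What do other levels make of the same geometries? The barrier in electronic energy above the reactant at its lowest located minimum in the gas phase, always with the saddle point and the minima on both sides as optimised at B3LYP-D3(BJ)/def2-SVP, comes to 8.7 kcal/mol at B3LYP-D3(BJ)/def2-SVP, 7.6 kcal/mol at B3LYP-D3(BJ)/def2-TZVP, 12.1 kcal/mol at PBE0-D3(BJ)/def2-SVP, 12.1 kcal/mol at ωB97X-D/def2-TZVP and 11.9 kcal/mol at ωB97M-V/def2-TZVP. For the same functional, set against B3LYP-D3(BJ)/def2-SVP, B3LYP-D3(BJ)/def2-TZVP//B3LYP-D3(BJ)/def2-SVP lowers the barrier, counted from the reactant at its lowest located minimum, by 1.2 kcal/mol, both in electronic energy in the gas phase. For a second functional, set against B3LYP-D3(BJ)/def2-SVP, PBE0-D3(BJ)/def2-SVP//B3LYP-D3(BJ)/def2-SVP raises the barrier, counted from the reactant at its lowest located minimum, by 3.3 kcal/mol, both in electronic energy in the gas phase. For a third, set against B3LYP-D3(BJ)/def2-SVP, ωB97X-D/def2-TZVP//B3LYP-D3(BJ)/def2-SVP raises the barrier, counted from the reactant at its lowest located minimum, by 3.4 kcal/mol, both in electronic energy in the gas phase.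

Where does the step lead? The path has a -37.4 kcal/mol reaction energy in electronic energy between the minima at the two ends of the path at B3LYP-D3(BJ)/def2-SVP in the gas phase. It also has a -39.7 kcal/mol reaction energy in electronic energy between the minima at the two ends of the path at ωB97M-V/def2-TZVP//B3LYP-D3(BJ)/def2-SVP in the gas phase. The step has a -37.8 kcal/mol reaction energy in electronic energy between the separate, relaxed molecules of the two sides at ωB97M-V/def2-TZVP//B3LYP-D3(BJ)/def2-SVP in the gas phase. The blind forecast of -45.0 kcal/mol for the reaction energy in electronic energy between the separate, relaxed molecules of the two sides at ωB97M-V/def2-TZVP//B3LYP-D3(BJ)/def2-SVP in the gas phase was 7.2 kcal/mol too low.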